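What does "the barrier" of one saddle point mean for the step `C[C@H]([N:8](Cc1nc(ccc1)C(O)=O)Cc1nc(C(O)=O)ccc1)C(O)=O.C[CH2:7][Br:1]>>[CH2:7](C)[N+:8]([C@@H](C)C(O)=O)(Cc1nc(ccc1)C(=O)O)Cc1nc(ccc1)C(=O)O.[Br-:1]`?

The bond N8-C7 forms and the bond C7-Br1 breaks. In the reactants N8 carries three carbon substituents: two methylene arms, each ending in a pyridine ring with a carboxylic acid group, and a carbon bearing a methyl and a carboxylic acid group. C7 is the methylene carbon of the bromoethane, bonded to Br1. In the products N8 carries four carbon substituents and a formal positive charge, and Br1 stands apart as bromide. In kind, the step is a substitution of halide by a tertiary amine.

One saddle point lies between these two sides, yet several numbers can be quoted for it. How high is it, in which kind of energy, and counted from which zero?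

Behind coordinates and energies stands OrbMol v2, which is a neural network potential. In what follows, barriers start from the separated molecules, in gas-phase electronic energy, where nothing else is named. On this convention this step has a 26.7 kcal/mol barrier above the isolated molecules, in electronic energy. A single starting conformer underlies the barrier.

Now the kind of energy. The treatment of low modes after Grimme gives each vibration an entropy between that of a harmonic oscillator and that of a free rotor, the softer vibrations standing closer to the rotor, while zero-point energy and enthalpy stay harmonic. On the scale of free energy (298 K and 1 atm, low modes treated after Grimme), the barrier from the separated molecules is 16.1 kcal/mol higher than in electronic energy. The step then has a 42.8 kcal/mol barrier above the separated molecules, in free energy.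

Now the zero. The reactant side offers two of them: the two molecules apart, and the pair of them bound to each other. Counting from the partners' complex instead of the separated molecules adds 5.8 kcal/mol to the electronic barrier. The second zero gives the step a 32.5 kcal/mol barrier above the two partners' complex, in electronic energy. The fourth number for this one saddle point is a 35.5 kcal/mol barrier above the complex of both partners, in free energy. The potential imitates ωB97M-V in def2-TZVPD.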